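`C[C:9]#[N+:4][O-:7].O=C/[CH:8]=[CH:6]/C(F)(F)F`

A methyl group sits on C9 of the nitrile oxide `C[C:9]#[N+:4][O-:7]`, next to N4, which bears the formal positive charge, and O7 bears the formal negative charge. In the alkene `O=C/[CH:8]=[CH:6]/C(F)(F)F`, C8 carries an aldehyde group and C6 a trifluoromethyl group, each of these two carbons also has one hydrogen, and the two groups lie trans across C6-C8. The product is drawn as `C[C:9]1=[N:4][O:7][C@H:8](C=O)[C@H:6]1C(F)(F)F`. As drawn, from left to right, this step is a 1,3-dipolar cycloaddition of a nitrile oxide to an alkene. Two bonds form: C9-C6 joins the nitrile oxide carbon to the alkene carbon bearing the trifluoromethyl group, and O7-C8 joins the oxygen to the alkene carbon bearing the aldehyde group. C6-C8 drops to a single bond. C9-N4, drawn triple in the nitrile oxide, is drawn double in the product. The product is a five-membered ring of C9, N4, O7, C8 and C6, with no formal charge on nitrogen or oxygen. C6 and C8 each carry four different substituents, and the product is drawn with a defined configuration at both.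

The barriers told here are electronic energies, all at B3LYP-D3(BJ)/def2-SVP; a solvent model enters by single points alone, on the geometries optimised in the gas phase; each barrier stands above the separated molecules. The barrier of this step is 3.0 kcal/mol in the gas phase, 6.2 kcal/mol in a conductor-like polarizable continuum model of acetonitrile; the shift with the change of medium is +3.2 kcal/mol. Looking at all 1,540 counted steps of this class, the shifts centre on a median of +1.6 kcal/mol, with eight of ten inside +0.8 kcal/mol to +3.0 kcal/mol; this step belongs to those counted and lies above that span. As for a further step of this class, add 1.6 kcal/mol to the value in the gas phase, and the result estimates that step's barrier in the conductor-like model of acetonitrile, in most cases within 1.4 kcal/mol (so far does the span reach from its median); the margin is on the shift alone, not on how true the continuum model is; the margin of this class is larger than half of its median shift (1.4 kcal/mol against 1.6 kcal/mol): in eight of ten counted steps the barrier shifts the same way, by +0.8 kcal/mol at one end and +3.0 kcal/mol at the other. Worked through for this step, 3.0 kcal/mol plus 1.6 kcal/mol equals 4.6 kcal/mol; computed in the conductor-like model of acetonitrile, the barrier is 6.2 kcal/mol, so that 1.6 kcal/mol lies between the two, outside the margin; had nothing been added, 3.2 kcal/mol would lie between the two.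

How often such an estimate holds was counted on some computed cases of the class; for further cases it may hold less often.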